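`N[c:6]1[c:2](O)[cH:7][cH:1][nH:9]1`

Student: If I swap the hydrogen on C1 of this aminohydroxypyrrole for a methyl group, what happens to the ring closure across the ring?

Tutor: Start with the drawing. The hydrogen member is `N[c:6]1[c:2](O)[cH:7][cH:1][nH:9]1`, a five-membered ring holding one nitrogen, N9. C6 carries the amino group, its neighbour C2 carries the hydroxyl group, and C7 and C1 each carry a hydrogen. In the reaction, `N[c:6]1[c:2](O)[cH:7][cH:1][nH:9]1>>N[C:6]12[C:2](O)=[CH:7][CH:1]1[NH:9]2`, the bond C6-C1 forms. Both carbons are already joined to N9, so a three-membered ring closes, fused to a four-membered ring made of C6, C2, C7 and C1. In the product the double bond is drawn between C2 and C7.

The methyl member is `C[c:1]1[cH:7][c:2](O)[c:6](N)[nH:9]1`, and it goes to `C[C@:1]12[CH:7]=[C:2](O)[C@@:6]1(N)[NH:9]2`. The one thing changed is the group on C1. That atom is one end of the new bond, which places the change directly on an atom that gains a bond. The amino and hydroxyl groups stay where they were.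

This leaves several questions. How high is the barrier in each case? How does the charge on C1 respond at the saddle point? Where does each step end?

A word on conventions before any energy: unless something else is named, an energy here is an electronic energy at ωB97M-V/def2-TZVP on geometries from B3LYP-D3(BJ)/def2-SVP in the gas phase, and a barrier is counted from the minimum at the reactant end of the path. For the effect of the swap, the calculation finds that from the hydrogen member to the methyl member the barrier in electronic energy above the minimum at the reactant end of the path at ωB97M-V/def2-TZVP//B3LYP-D3(BJ)/def2-SVP in the gas phase goes up by 3.1 kcal/mol, from 92.8 kcal/mol to 95.9 kcal/mol.

Now the two transition states. A second convention is needed: bond orders are Wiberg bond orders in the IAO basis and charges are IAO charges, at B3LYP-D3(BJ)/def2-SVP. The methyl group stands on C1. The atom to ask about is C1 itself, and there the charge on C1 at the transition state of the hydrogen member, -0.32 e, is more negative than that at the transition state of the methyl member, -0.15 e. What about the other end of the new bond, and the gap still to be closed? In the optimised saddle points the two members are about the same in the C6-C1 distance and the charge on C6, all at the transition state. As for the place along the path, the transition state is early in both members.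

The remaining question is where each step ends, and the computed answer is that the reaction energy in electronic energy between the minima at the two ends of the path at ωB97M-V/def2-TZVP//B3LYP-D3(BJ)/def2-SVP in the gas phase for the hydrogen member, 68.9 kcal/mol, is higher than that for the methyl member, 67.3 kcal/mol.

You may also want to see the barriers at the level of the geometries themselves. The hydrogen member has a barrier for the hydrogen member of 94.8 kcal/mol in electronic energy above the minimum at the reactant end of the path at B3LYP-D3(BJ)/def2-SVP in the gas phase. The methyl member has a barrier for the methyl member of 96.3 kcal/mol in electronic energy above the minimum at the reactant end of the path at B3LYP-D3(BJ)/def2-SVP in the gas phase.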